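Start with the groups on the reacting atoms in `[H]/N=[C-:4]/[N+:2](=[N:1]/C)[CH3:6]>>[H]/N=[C:4](/[N:2]=[N:1]/C)[CH3:6]`: a methyl group, C6, sits on N2, and a nitrogen that carries one hydrogen is double-bonded to C4. Sorted by what happens to the bonds, this step stands with steps that start from one molecule, from a public data set, recomputed at one level, in which likewise a carbon-carbon bond forms and a carbon-nitrogen bond breaks. Membership goes by the changing bonds and by which of them share an atom, not by what else the molecule bears; the largest member has 10 non-hydrogen atoms. The reactant `[H]/N=[C-:4]/[N+:2]([CH3:6])=[N:1]/C` is an open chain with two formal charges, a minus on C4 and a plus on N2, and these two charged atoms are directly bonded. C4 has two neighbours as drawn, N2 and the hydrogen-bearing nitrogen, and no carbon is attached to it. N2 has three neighbours: C4, the methyl carbon C6, and N1, to which it is double-bonded. N1 carries a second methyl group. The reacting carbon C6 bears three hydrogens and is attached to the positive atom of the charged pair. In the step, the C6-N2 bond breaks and the new C6-C4 bond forms. C4 and N2 are neighbours, so the methyl group changes its place by one atom along the chain. In the product `[H]/N=[C:4]([CH3:6])/[N:2]=[N:1]/C`, C4 bears the methyl group along with N2 and its doubly bonded nitrogen, N2 has two neighbours, and both formal charges are gone. One level throughout, B3LYP-D3(BJ)/def2-SVP, gas phase, geometries and harmonic frequencies included; in this class one molecule passes through the saddle point; each barrier is taken from the minimum at the reactant end of the path. Zero-point energy is what a molecule's vibrations keep at absolute zero; a barrier takes in its change from starting point to saddle point. This step's barrier: 29.7 kcal/mol in electronic energy, 26.5 kcal/mol with zero-point energy; the correction is -3.2 kcal/mol. 135 of this class's steps give a median correction of -1.7 kcal/mol; their middle four fifths span -2.8 kcal/mol to -1.0 kcal/mol; the step told here lies under that range. Taking 1.7 kcal/mol off the electronic barrier of each of these steps gave the one with zero-point energy to within 1.1 kcal/mol in at least four cases in five: the margin to keep. Tried on this step: 29.7 kcal/mol with 1.7 kcal/mol taken off comes to 28.0 kcal/mol; the calculation gives 26.5 kcal/mol: 1.5 kcal/mol off, outside the margin.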